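Look at the drawing, `COc1c(OC)cc(cc1)C[C:1](=[CH2:5])c1ccc(OC)cc1.C[CH:9]C>>O(c1ccc([C:1](Cc2ccc(c(OC)c2)OC)[CH2:5][CH:9](C)C)cc1)C`, and ask what sits on the reacting atoms. C1 carries a para-methoxyphenyl ring and a methylene group that bears a dimethoxyphenyl ring. C5 is a bare methylene end, doubly bonded to C1. C9 is the radical carbon of the isopropyl radical and bears two methyl groups. What has to change? One new bond, C5-C9, forms, and C5-C1 becomes single. In the product, C1 is the radical carbon. The change drawn is an addition of a carbon radical at the methylene carbon of a vinyl arene.

What might a forecaster make of these structures? The forecaster reasoned that the isopropyl radical would get weak polar help from the alkene. It thought that the methoxy group would add little stabilisation to the developing radical at C1. The forecaster judged that the alkyl substituent on C1 would twist the aryl ring slightly out of conjugation. The forecaster argued that the large substrate would hold the radical on the reactant side, and that part of this attraction would be lost in the geometry for attack at C5. The forecaster expected each of these to raise the barrier. The forecaster expected an early transition state with a long forming bond because a pi bond would be traded for a stronger sigma bond.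

So how far apart are the two carbons at the transition state? The optimised structure shows a C5-C9 length of 2.32 Å at the saddle point. The forecast of 2.32 Å for C5-C9 came out right to the printed digit. And what of the double bond? The computation gives C5-C1 at 1.33 Å at the start of the path, C5-C1 measuring 1.36 Å in the transition structure and C5-C1 measuring 1.50 Å at the path's product end. The new bond in the product shows C5-C9 at 1.55 Å at the path's product end.

How high does the barrier lie? For the energies, barriers count from the two partners' complex, as gas-phase electronic energy. Behind both geometries and energies stands a neural network potential, OrbMol v2. The climb comes out as a barrier of 6.0 kcal/mol. The blind forecast of 7.5 kcal/mol for the barrier was 1.5 kcal/mol too high. And what is the balance of the whole step? The computation shows a -29.1 kcal/mol reaction energy from the first minimum to the last. Just one starting arrangement and conformer of the partners was followed. The potential imitates ωB97M-V with def2-TZVPD.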